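Notes for later, on one step: `CC(C)/[CH:4]=[S+:3]/[O-:7].C[C:2](C)=[CH:1]OC(F)(F)F>>CC(C)[C@@H:4]1[S:3][O:7][C:2](C)(C)[C@@H:1]1OC(F)(F)F`. On seeing these structures the forecaster reasoned that the oxygen on C1 would push electron density onto C1 (a mistake, since an enol ether's oxygen pushes π density onto the far carbon, here C2) and that the trifluoromethyl group on that oxygen would blunt the donation.

The step drawn here, read from left to right, is a 1,3-dipolar cycloaddition of a sulfine (a thiocarbonyl oxide) to an alkene. Partner A is `CC(C)/[CH:4]=[S+:3]/[O-:7]`, which bears S3, C4 and O7, and partner B is `C[C:2](C)=[CH:1]OC(F)(F)F`, which bears C1 and C2.

Reading the drawing before anything else: in partner A, S3 stands between C4 and O7, with a formal plus charge on S3 and a formal minus charge on O7. C4 bears one hydrogen and the isopropyl group. In partner B, C2 bears two methyl groups, and C1 bears one hydrogen and the trifluoromethoxy group. Two bonds form, C4-C1 and O7-C2. C4-S3 and C1-C2 each drop to a single bond. The product is a ring of five atoms: C4, S3, O7, C2 and C1.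

The forecaster judged C4 to be the electrophilic end of partner A and O7 to be its nucleophilic end. The forecaster reasoned that C1 would reach for C4 first and that O7 would close onto C2 later. It expected partial positive charge to build on C2, where the two methyl groups should stabilise it. The forecaster argued that those methyl groups would also make the approach of O7 the harder one, so O7-C2 should be markedly longer than C4-C1 at the transition state. For the barrier, the forecaster reasoned that a weakened donor with three substituents would push the climb up and that the reactivity of the sulfine would pull it back. The forecaster concluded that one advanced bond, one trailing bond and a strongly exothermic reaction would give a central transition state.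

Now the calculation. The path has a single stage. The optimised transition state has a C4-C1 distance of 2.17 Å at the transition state. The forecast of 2.20 Å for C4-C1 came out 0.03 Å too long, which counts as a hit. For the carbon-oxygen bond, the same structure has an O7-C2 distance of 2.24 Å. The forecast of 2.55 Å for O7-C2 came out 0.31 Å too long. The ring then closes with a C4-C1 distance of 1.54 Å at the product end of the path and an O7-C2 distance of 1.45 Å.

How far have the bonds come by the transition state? Charges are IAO charges and bond orders are Wiberg bond orders in the IAO basis, at B3LYP-D3(BJ)/def2-SVP. The two new bonds show C4-C1 with a bond order of 0.40 at the transition state and O7-C2 with a bond order of 0.27. The bonds already present in the partners show C4-S3 with a bond order of 1.30, C1-C2 with a bond order of 1.45 and S3-O7 with a bond order of 1.14. C4-C1 stands at 40% of its change in bond order, and O7-C2 stands at 29% of its change in bond order. On average the two forming bonds stand at 34% of their change in bond order. The blind forecast that the transition state would be central does not hold: this is an early transition state.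

Next, the electrons passing between the partners. Partner A has taken up 0.09 e of charge at the transition state, and partner B has given up 0.09 e of charge at the transition state. The frontier orbitals of the separate partners belong beside that: the gap from the HOMO of partner A to the LUMO of partner B at B3LYP-D3(BJ)/def2-SVP, 6.9 eV, is larger than the gap from the HOMO of partner B to the LUMO of partner A at B3LYP-D3(BJ)/def2-SVP, 4.8 eV.

Now the energies. Unless something else is named, an energy here is an electronic energy with zero-point energy at ωB97M-V/def2-TZVP on geometries from B3LYP-D3(BJ)/def2-SVP in the gas phase, and a barrier is counted from the separated molecules. The price of reshaping the partners comes first: the electronic distortion energy of partner A at B3LYP-D3(BJ)/def2-SVP in the gas phase, 14.1 kcal/mol, is larger than that of partner B, 10.6 kcal/mol. Set against it stands an electronic interaction energy of -18.2 kcal/mol between the two distorted partners at the transition state at B3LYP-D3(BJ)/def2-SVP in the gas phase. Over the whole step the calculation gives a reaction energy of -32.1 kcal/mol in electronic energy with zero-point energy between the separate, relaxed molecules of the two sides at ωB97M-V/def2-TZVP//B3LYP-D3(BJ)/def2-SVP in the gas phase. For the climb, one figure is a barrier in electronic energy above the separated molecules at B3LYP-D3(BJ)/def2-SVP in the gas phase that comes to 6.6 kcal/mol. The number to carry forward is a barrier in electronic energy with zero-point energy above the separated molecules at ωB97M-V/def2-TZVP//B3LYP-D3(BJ)/def2-SVP in the gas phase that comes to 18.9 kcal/mol. The blind forecast of 19.0 kcal/mol for the barrier in electronic energy with zero-point energy above the separated molecules at ωB97M-V/def2-TZVP//B3LYP-D3(BJ)/def2-SVP in the gas phase came out 0.1 kcal/mol too high, which counts as a hit.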